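Which bonds form and which break? `C[C:11](N)([OH:12])[CH2:4][C:7](O)=[O:13]>>C[C:11](N)=[O:12].O[C:7]([OH:13])=[CH2:4]` is the first reaction, and I go through it the way I go through any scheme, bond by bond. In it one bond forms and two break. O13-H12 forms. O12-H12 breaks, and C11-C4 breaks. Three other bonds change their order in the drawing: C11-O12 rises to a double bond, C4-C7 rises to a double bond, and C7-O13 drops to a single bond.

The starting material `C[C:11](N)([OH:12])[CH2:4][C:7](O)=[O:13]` is a carboxylic acid. C11 is a carbon with four different neighbours: a methyl group, an amino group, the hydroxyl group made of O12 and H12, and the methylene carbon C4. C4 is joined to C7, the carbon of the acid group, and C7 bears the carbonyl oxygen O13 and a hydroxyl group of its own. Go round from H12 through O12, C11, C4 and C7 to O13 and you have six atoms; the reacting atoms form a ring of six at the saddle point.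

Two molecules come out. `C[C:11](N)=[O:12]` is acetamide: C11 keeps its methyl and amino groups, and O12 is now its carbonyl oxygen. `O[C:7]([OH:13])=[CH2:4]` is the enol form of acetic acid: C4 has become the methylene end of a carbon-carbon double bond, and C7 at the other end carries two hydroxyl groups, one of them built from O13 and H12. New at the end are an amide carbonyl group and an alkene; gone are the hydroxyl group on C11 and the acid carbonyl group.

`C[C:6](O)([O:9][CH:3]=O)[NH2:14]>>C[C:6](O)=[O:9].O=[CH:3][NH2:14]` is the second reaction. Here one bond forms and two break. N14-C3 forms. C3-O9 breaks, and C6-N14 breaks. C6-O9 rises to a double bond. The starting material `C[C:6](O)([O:9][CH:3]=O)[NH2:14]` is a formate ester. C6 carries a methyl group, a hydroxyl group, the amino group with N14, and the ester oxygen O9. O9 is joined to C3, the formyl carbon, which has one hydrogen and a carbonyl oxygen. N14, C3, O9 and C6 are the reacting atoms, and they form a ring of four at the saddle point. The amino group leaves C6 and lands on C3 with both of its hydrogens still on it; O9 lets go of C3 and stays with C6. The products are `C[C:6](O)=[O:9]`, acetic acid, and `O=[CH:3][NH2:14]`, formamide. New at the end are an acid carbonyl group and an amide; gone are the ester link and the amino group on C6.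

Now the two side by side, read off the drawings alone. Both starting materials have a carbon that bears a methyl group, an amino group and a hydroxyl group, and both split at that carbon. In both, that carbon ends up a carbonyl carbon, and an amide is among the products of each. The fourth group differs: a methylene group leading to a carboxylic acid in the first reaction, a formate ester oxygen in the second. In the first reaction the amino group stays where it is and a carbon-carbon bond is cut; in the second the amino group itself moves and the carbon skeleton is untouched. The first reaction passes a hydrogen from one oxygen to another; in the second every hydrogen stays on the atom that held it at the start. The bonds to hydrogen can be counted off the drawings too. The first starting material has three in the methyl group, two in the amino group, two in the methylene group and one in each of its two hydroxyl groups. The second has three in the methyl group, two in the amino group, one in the hydroxyl group and one on the formyl carbon.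

Read off the two drawings, one or more of the bonds that form or break in the first reaction end at a hydrogen atom, in the second reaction none does; both start from one molecule and end as more than one.

All barriers here stand at ωB97M-V/def2-TZVP on geometries from B3LYP-D3(BJ)/def2-SVP in the gas phase; each barrier is counted from the minimum at the reactant end of the path. Temperature 298.15 K; zero-point and thermal terms from a frequency calculation at B3LYP-D3(BJ)/def2-SVP. The first reaction's barrier in kcal/mol: electronic energy 32.6; with zero-point energy 28.9; enthalpy 28.8; free energy (harmonic, 1 atm) 29.3; free energy (low modes after Grimme, 1 M) 29.1. The barrier of the second reaction, kind by kind, in kcal/mol: 34.7 (electronic energy), 33.8 (with zero-point energy), 33.3 (enthalpy), 34.2 (free energy, harmonic, 1 atm), 34.4 (free energy, low modes after Grimme, 1 M). Moving the standard state from 1 atm to 1 M leaves both free-energy barriers as they are: in each reaction one species goes in and one saddle point comes out. The low modes' treatment after Grimme moves the first reaction's barrier by -0.2 and the second's by +0.2 kcal/mol in the last step, apart from the standard state.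

With the ring of six and the ring of four side by side, in electronic energy the second reaction's barrier is the higher by 2.1 kcal/mol, in free energy (low modes after Grimme, 1 M) by 5.3 kcal/mol: the gap has grown by 3.2 kcal/mol. The calculation finds that adding zero-point energy moves the first reaction's barrier by -3.7 and the second reaction's by -0.9 kcal/mol: the first reaction's step is the lower by 2.8 kcal/mol. On the bonds to hydrogen counted off the drawings, the first reaction has nine modes above 2,500 cm-1 in the reactant and eight at the saddle point; the second has seven and seven; in both the first count equals the number of bonds to hydrogen atoms. In the computed split, of the two zero-point steps the modes above 2,500 cm-1 give -4.6 in the first reaction and -0.3 kcal/mol in the second, 4.3 kcal/mol apart, the lower in the first reaction; all other modes together give +0.9 in the first and -0.6 kcal/mol in the second. As in 78 of 100 pairs of this kind, the reaction with a hydrogen among the atoms whose bonds form or break has the lower zero-point step. The modes above 2,500 cm-1 are the stretches of the bonds to hydrogen; in the first reaction the hydrogen whose bond breaks has no such stretch at the saddle point, and that stretch's zero-point energy comes off the barrier. Placed in its own family, among the 445 reactions from one molecule, where a hydrogen goes from oxygen to oxygen, the zero-point step has a median of -3.3 and its first and last tenth at -4.4 and -1.8 kcal/mol: the first reaction's, -3.7 kcal/mol, lies between these two tenths. For the amino group's move across the ring of four, the second reaction's zero-point step, -0.9 kcal/mol, lies between the first and the last tenth of the 2,894 reactions from one molecule with no hydrogen among the atoms whose bonds form or break, whose changing bonds close a ring of four: median -1.9, first and last tenth -3.3 and -0.8 kcal/mol.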